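`CC(C)(C)[S:8][O:1][CH2:6][C:7]#[C:9]c1cccnc1`

A tert-butyl group sits on sulfur S8, and S8 is tied to oxygen O1. O1 carries the methylene carbon C6, C6 is joined to the alkyne carbon C7, and the triple bond runs on to C9, which bears a pyridine ring. The reaction on my desk is `CC(C)(C)[S:8][O:1][CH2:6][C:7]#[C:9]c1cccnc1>>CC(C)(C)[S@:8](=[O:1])[C:9](c1cccnc1)=[C:7]=[CH2:6]`. As drawn, from left to right, this step is a [2,3]-sigmatropic rearrangement of a propargylic sulfenate to an allenyl sulfoxide. The new bond C9-S8 forms and C6-O1 breaks in the same step. O1-S8 rises to a double bond, C7-C6 rises to a double bond, and C7-C9 drops from a triple to a double bond. At the transition state, the reacting atoms form a ring of five atoms.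

How high is the climb to that transition state? And how many honest figures can a chemist quote for that one saddle point? The level is ωB97M-V/def2-TZVP//B3LYP-D3(BJ)/def2-SVP in the gas phase, the energies are given in electronic energy and a barrier is counted from the reactant at its lowest located minimum, unless something else is named. On that footing, the step has a barrier that comes to 21.4 kcal/mol in electronic energy above the reactant at its lowest located minimum at ωB97M-V/def2-TZVP//B3LYP-D3(BJ)/def2-SVP in the gas phase.

Zero-point energy is the next thing to bring in, and with it the step shows a barrier that comes to 19.8 kcal/mol in electronic energy with zero-point energy above the reactant at its lowest located minimum at ωB97M-V/def2-TZVP//B3LYP-D3(BJ)/def2-SVP in the gas phase. The enthalpy of activation is the difference in heat content between the transition state and the reactant, with zero-point and thermal energy counted in. For this quantity, the calculation has a barrier that comes to 19.5 kcal/mol in enthalpy above the reactant at its lowest located minimum at ωB97M-V/def2-TZVP//B3LYP-D3(BJ)/def2-SVP in the gas phase.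

The figures I plan around come with choices of their own. With harmonic vibrations, the step has a barrier that comes to 21.2 kcal/mol in free energy (harmonic, 1 atm) above the reactant at its lowest located minimum at ωB97M-V/def2-TZVP//B3LYP-D3(BJ)/def2-SVP in the gas phase. A switch of standard state gives a barrier that comes to 21.2 kcal/mol in free energy (harmonic, 1 M) above the reactant at its lowest located minimum at ωB97M-V/def2-TZVP//B3LYP-D3(BJ)/def2-SVP in the gas phase. The treatment of the low modes is the remaining choice, and with it the step shows a barrier that comes to 20.6 kcal/mol in free energy (low modes after Grimme, 1 atm) above the reactant at its lowest located minimum at ωB97M-V/def2-TZVP//B3LYP-D3(BJ)/def2-SVP in the gas phase. Taking the same treatment to the other standard state gives a barrier that comes to 20.6 kcal/mol in free energy (low modes after Grimme, 1 M) above the reactant at its lowest located minimum at ωB97M-V/def2-TZVP//B3LYP-D3(BJ)/def2-SVP in the gas phase.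

Where does the step lead? The path closes with a 4.5 kcal/mol reaction energy in electronic energy between the minima at the two ends of the path at B3LYP-D3(BJ)/def2-SVP in the gas phase. The path also shows a -2.9 kcal/mol reaction energy in electronic energy between the minima at the two ends of the path at ωB97M-V/def2-TZVP//B3LYP-D3(BJ)/def2-SVP in the gas phase.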